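In `COCc1ccc[n:6]c1.C[CH2:5][Br:8]>>COCc1ccc[n+:6]([CH2:5]C)c1.[Br-:8]`, one bond is made and one is broken: N6-C5 forms and C5-Br8 breaks. On the left, N6 is the nitrogen of a six-membered aromatic ring that carries a methoxymethyl group on one ring carbon, and Br8 stands on C5, the methylene carbon of an ethyl group. On the right, C5 stands on N6, the ring nitrogen bears a formal positive charge, and Br8 is a bromide anion.

As drawn, from left to right, this step is a Menshutkin-type alkylation of an azine at nitrogen by an alkyl halide.

How high is the barrier of this step? From what zero is it counted, and in which kind of energy? And what becomes of the number when the same structures are taken to other levels of theory? A barrier is a number with a kind of energy, a zero, a level and a medium attached to it, so these have to be named first. Unless something else is named, an energy here is an electronic energy at ωB97M-V/def2-TZVP on geometries from B3LYP-D3(BJ)/ma-def2-SVP (with p functions on hydrogen) in a conductor-like polarizable continuum model of acetonitrile, and a barrier is counted from the separated molecules; the geometries were optimised in that medium too.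

On that convention, the step has a 16.8 kcal/mol barrier in electronic energy above the separated molecules at ωB97M-V/def2-TZVP//B3LYP-D3(BJ)/ma-def2-SVP (with p functions on hydrogen) in a conductor-like polarizable continuum model of acetonitrile.

Now the level of theory. The barrier in electronic energy above the separated molecules in a conductor-like polarizable continuum model of acetonitrile, always with the saddle point and the minima on both sides as optimised at B3LYP-D3(BJ)/ma-def2-SVP (with p functions on hydrogen), comes to 11.3 kcal/mol at B3LYP-D3(BJ)/ma-def2-SVP (with p functions on hydrogen), 12.2 kcal/mol at B3LYP-D3(BJ)/def2-TZVP, 17.4 kcal/mol at M06-2X/def2-TZVP, 15.2 kcal/mol at PBE0-D3(BJ)/def2-TZVP and 16.8 kcal/mol at ωB97M-V/def2-TZVP. All five numbers belong to one saddle point, and this account ranks none of them.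

Where the step leads is the remaining question. The calculation yields a -24.9 kcal/mol reaction energy in electronic energy between the minima at the two ends of the path at B3LYP-D3(BJ)/ma-def2-SVP (with p functions on hydrogen) in a conductor-like polarizable continuum model of acetonitrile. The step ends on a -21.1 kcal/mol reaction energy in electronic energy between the minima at the two ends of the path at ωB97M-V/def2-TZVP//B3LYP-D3(BJ)/ma-def2-SVP (with p functions on hydrogen) in a conductor-like polarizable continuum model of acetonitrile.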